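`C=CC[N:4]=[N+:9]=[N-:2].FC[C:5]#[CH:8]`

The atoms to watch for the bonds to be made are N4, C8, N2 and C5: `C=CC[N:4]=[N+:9]=[N-:2].FC[C:5]#[CH:8]>>C=CC[n:4]1[n:9][n:2][c:5](CF)[cH:8]1`. The step drawn here, read from left to right, is a 1,3-dipolar cycloaddition of an azide to an alkyne. Two new bonds close, N4-C8 and N2-C5. The azide `C=CC[N:4]=[N+:9]=[N-:2]` is a chain of three nitrogens: N4 carries the allyl group, a three-carbon unit that ends in a carbon-carbon double bond; N9 in the middle has a formal positive charge; and N2 at the end has a formal negative charge. The alkyne `[CH:8]#[C:5]CF` has its carbon-carbon triple bond between C8, which carries a hydrogen, and C5, which carries a fluoromethyl group. The product `C=CC[n:4]1[cH:8][c:5](CF)[n:2][n:9]1` has a five-membered triazole ring made of N4, N9, N2, C5 and C8. N9-N2, drawn as a double bond in the azide, and C8-C5, drawn as a triple bond in the alkyne, are both ring bonds there. C8, with its hydrogen, stands in the ring between N4 and C5. Every barrier is taken from the separated molecules; every barrier here is an electronic energy at B3LYP-D3(BJ)/def2-SVP; nothing was optimised in a solvent model: the gas-phase geometries are kept, and the energy in such a model is computed on them as they are. The barrier of this step is 12.9 kcal/mol in a conductor-like polarizable continuum model of acetonitrile, 11.5 kcal/mol in the SMD (solvation model based on density) continuum model of acetonitrile, a shift of -1.4 kcal/mol with the change of model. Across the 465 steps counted in this class, the shift of the barrier has -1.1 kcal/mol as its median and -1.3 kcal/mol to -0.8 kcal/mol as the span of eight in ten; this step belongs to those counted and lies below that span. For a further step that belongs to this class, take 1.1 kcal/mol off the value in the conductor-like model of acetonitrile, and the result estimates that step's barrier in the SMD model of acetonitrile; that estimate has a margin of 0.3 kcal/mol, the span's greatest distance from the median; the margin is as wide as the shift scatters in the class and says nothing of a model's accuracy. Taking this step as the case, 12.9 kcal/mol less 1.1 kcal/mol is 11.8 kcal/mol; computed in the SMD model of acetonitrile, the barrier is 11.5 kcal/mol, and that leaves 0.3 kcal/mol, inside the margin; with nothing taken off the gap would be 1.4 kcal/mol; the margin goes by the span's longer side, so a step past the end that lies nearer the median may still be inside it.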